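Begin with what is drawn: `c1c2c(ccc1)cccc2OCC(NNC(/[CH:1]=[CH:5]/c1cc(O)c(O)cc1)=O)=O.[CH:2]1=[CH:6]C[CH:3]=[CH:9]1>>c1cc2ccccc2c(OCC(=O)NNC([C@H:1]2[C@H:3]3[CH:9]=[CH:2][C@@H:6]([C@@H:5]2c2cc(O)c(cc2)O)C3)=O)c1`. The substrate carries one alkene, C1-C5. C1 is bonded to the carbonyl carbon of a hydrazide chain, and C5 is bonded to a benzene ring with two hydroxyl groups. The cyclopentadiene has two double bonds, C6-C2 and C9-C3, with C2-C9 between them. In the product, C5-C6 and C1-C3 are new bonds. C1-C5, C6-C2 and C9-C3 each drop to a single bond, and C2-C9 becomes a double bond. The drawing shows a Diels-Alder reaction.

Two questions come to mind for a chemist reading these drawings: how large is the barrier, and how long are the two new bonds at the saddle point?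

The forecaster was shown the structures, the changing bonds, the method and the questions, but no number. The forecaster reasoned that the nitrogen lone pair of the hydrazide would donate into the carbonyl and weaken its pull on the alkene. It expected the ring on C5 to lose its conjugation with the double bond as that carbon pyramidalized. It thought the ring would also make the alkene a weaker electrophile. The forecaster concluded that this alkene should react noticeably more slowly than a simple acrylic derivative. It expected the contacts between the two partners to be partly lost at the transition state, and that this would add to the barrier.

For the two new bonds, the forecaster reasoned that the conjugate position C5 would carry the larger alkene coefficient in the acceptor orbital, so C5-C6 should be shorter than C1-C3 at the transition state. It thought the aryl group could stabilize developing character at C5. That should make the gap between the two lengths smaller.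

Now the calculation. The neural network potential OrbMol v2 gave energies and coordinates. The potential aims to copy ωB97M-V with def2-TZVPD. Energies and geometries both include a correction from a small network trained on like steps at the potential's target DFT level. The zero is the two partners' complex, in gas-phase electronic energy.

How large is the barrier? The calculation yields an activation barrier of 21.1 kcal/mol. The blind guess of 21.0 kcal/mol for the barrier lay 0.1 kcal/mol too low. The barrier counts from a single arrangement and conformer of the partners, and a lower one is not ruled out.

For the step as a whole, next comes a reaction energy of -18.1 kcal/mol from start to end of the path. The product has C5-C6 measuring 1.57 Å at the end of the path and a C1-C3 distance of 1.57 Å at the end of the path.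

Then the saddle point itself. GFN2-xTB yielded charges and Wiberg bond orders. The two new bonds show a bond order of 0.35 for C5-C6 at the saddle and a bond order of 0.31 for C1-C3. The alkene of the substrate shows a bond order of 1.41 for C1-C5. On the cyclopentadiene side the computed structure has a bond order of 1.44 for C6-C2, a bond order of 1.41 for C2-C9 and a bond order of 1.46 for C9-C3.

What about the distances? The bond to C5 shows a C5-C6 distance of 2.16 Å in the transition structure. The guess of 2.15 Å for C5-C6 proved 0.01 Å too short. The bond to C1 shows C1-C3 measuring 2.23 Å at the saddle. The guess of 2.32 Å for C1-C3 lay 0.09 Å too long. The carbonyl group on the alkene lies under the diene (endo), and the other approach is not told here.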